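`CC[C@H:9]([SiH3:2])[C:1](C)=[O:7]>>CC/[CH:9]=[C:1](\C)[O:7][SiH3:2]`

`C[C:1](=[O:7])[C@@H:9](c1ccncc1)[SiH3:2]>>C/[C:1]([O:7][SiH3:2])=[CH:9]\c1ccncc1`

Each of the two reactions drawn here, read from left to right, is a 1,3-shift of a silyl group from carbon to oxygen.

Same in both: the core. The ethyl member and the 4-pyridyl member each start from a methyl ketone, with C1 as the carbonyl carbon, O7 as its oxygen and C9 as the carbon next to C1. C9 carries the silyl group through Si2, plus one hydrogen. The bond changes are shared too: Si2-O7 forms and Si2-C9 breaks, so the silyl group ends up on oxygen. In the drawing, C9-C1 rises to a double bond and C1-O7 drops to a single bond. Both products are silyl enol ethers: C1 carries its methyl group and O7, O7 carries the silyl group, and C9 keeps its hydrogen. The one change between the two reactions is the remaining group on C9: an ethyl group in the ethyl member, a 4-pyridyl group in the 4-pyridyl member. That group sits directly on a reacting atom, the carbon at one end of the breaking Si2-C9 bond. The 4-pyridyl ring has six atoms, one of them nitrogen, and is attached through the ring carbon opposite that nitrogen. Neither group has a bond that changes as drawn.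

No lower barrier is named where the two lie within 1.0 kcal/mol; the two barriers have the same kind of zero: the reactant at its lowest located minimum; the barriers are given in electronic energy, all of them at B3LYP-D3(BJ)/def2-SVP; the geometries come from the gas phase for both media. In the gas phase the calculation gives 30.6 kcal/mol for the ethyl member and 26.4 kcal/mol for the 4-pyridyl member: the 4-pyridyl member has the lower barrier, by 4.2 kcal/mol. In a conductor-like polarizable continuum model of toluene, the ethyl member has a barrier of 30.7 kcal/mol and the 4-pyridyl member one of 26.2 kcal/mol; the 4-pyridyl member's is the lower by 4.5 kcal/mol. Going from the gas phase to the conductor-like model of toluene, the barrier of the ethyl member moves by +0.1 kcal/mol, that of the 4-pyridyl member by -0.2 kcal/mol; the 4-pyridyl member's barrier less the ethyl member's makes a gap of -4.2 kcal/mol before the change and of -4.5 kcal/mol after, a move of 0.3 kcal/mol. With 150 pairs of 150 reactions of this class counted, a single barrier moves by a median of 0.4 kcal/mol, the gap of a pair by a median of 0.3 kcal/mol, signs left aside; eight of ten gaps stay within 0.6 kcal/mol; of the 98 pairs with a called gap in the gas phase the order is the same in the conductor-like model of toluene for 92, the other way round for none and too close to call for 6; the class's count takes in this pair too. Should a further pair of this class come up, carry the gap over from the gas phase to the conductor-like model of toluene unchanged and allow 0.6 kcal/mol, which covers eight cases of ten; against a gap's 0.3 kcal/mol, a barrier's own median move is 0.4 kcal/mol: more, but not twice as much; what is counted is what the change of medium does to a pair's gap, not the error of the continuum model. This pair's gap moves by 0.3 kcal/mol, within the allowance of 0.6 kcal/mol; and the order stands: the lower barrier is the 4-pyridyl member's in the gas phase and in the conductor-like model of toluene.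

How often such an estimate holds was counted on some computed cases of the class; for further cases it may hold less often.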